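What could the forecaster see? Only the drawn structures, the list of bonds that change, and the question. No length, no energy, no bond order from any calculation. I look at the same things.

The reactant is `C[N:5](C)/[C:9](N)=[CH:8]\[C:2](=O)O`. N5 carries two methyl groups and is bonded to C9. C9 also bears an amino group and is double-bonded to C8. C8 holds the carboxylic acid carbon C2. The products are `C[N:5](C)[C:2](=O)O` and `N[C:9]#[CH:8]`. I compare the pictures. N5-C2 forms. C2-C8 breaks. N5-C9 breaks. In the product C9 and C8 share a triple bond. The reacting atoms N5, C9, C8 and C2 make a ring of four atoms at the transition state.

Now the forecast. The forecaster reasoned that the two amino groups and the acid group are conjugated through the double bond. It thought that this stabilises the reactant and that all of it would have to be given up at the transition state. The forecaster expected poor orbital overlap in a four-centre arrangement and therefore a high barrier. It reasoned that the N5 lone pair could attack C2 with C8 taking on carbanion character, and it expected this to bring the barrier down somewhat. The forecaster judged the products to be high in energy, so the transition state should look like them. C2-C8 should then be stretched a good deal. N5-C2 should be largely made, but the forecaster thought it would stay longer than in the carbamic acid because N5 would be ammonium-like while bridging two carbons.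

I turn to the calculation.

The energies are electronic energies at B3LYP-D3/TZVP in the gas phase, each side as the set optimised it, each molecule on its own: the energies and the saddle point come from the RGD1 data set, which assigned the saddle point to this reaction with a trained classifier and reports no path followed from it at a DFT level. Ours are the bond orders (Wiberg, IAO basis) and the IAO charges, at B3LYP-D3(BJ)/def2-SVP on the set's geometries.

I take the new bond to begin with. The optimised saddle point has an N5-C2 distance of 1.54 Å at the transition state. The forecast of 1.60 Å for N5-C2 is 0.06 Å longer than the calculated value and counts as a hit. Next I look at the bond from the acid carbon to the vinylic carbon, and I find a C2-C8 distance of 1.64 Å. On this length, the forecast of 2.00 Å for C2-C8 is 0.36 Å longer than the calculated value. The third distance completes the ring, with an N5-C9 distance of 2.34 Å.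

How far has each bond come? In bond-order terms, N5-C2 stands at 69% of its change in bond order, and C2-C8 stands at 30% of its change in bond order. For the remaining bond, N5-C9 stands at 83% of its change in bond order. Over the set, the three forming and breaking bonds have made 60% of their change in bond order on average. As for the look of the saddle point, the blind forecast that the transition state would be late holds: the transition state is late.

Now the energies. Between the two sides the calculation gives a reaction energy that comes to 39.8 kcal/mol. For the back reaction I note a reverse barrier of 44.1 kcal/mol above the separate products. The forward climb comes out as a barrier of 83.8 kcal/mol above the reactant. The blind forecast of 75.0 kcal/mol for the barrier lies 8.8 kcal/mol under the calculated value.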